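`[CH:2]#[N+:9][NH-:6].C[C:3](C)=[CH:7]OC(F)(F)F`

At the saddle point, the ring of atoms in which the bonds change holds five atoms, C2, N9, N6, C7 and C3, in the reaction `[CH:2]#[N+:9][NH-:6].C[C:3](C)=[CH:7]OC(F)(F)F>>C[C:3]1(C)[CH:2]=[N:9][NH:6][C@@H:7]1OC(F)(F)F`. As drawn, from left to right, this step is a 1,3-dipolar cycloaddition of a nitrile imine to an alkene.

In the first reactant, C2 is a terminal carbon triple-bonded to N9. N9 bears the positive formal charge, and N6, which carries a hydrogen, bears the negative one. In the second reactant, C3 carries two methyl groups and is double-bonded to C7, and C7 carries a hydrogen and the trifluoromethoxy group, attached through oxygen. C2-C3 forms and N6-C7 forms, and these two new bonds close a five-membered ring in the product. C3-C7 drops to a single bond. C2-N9 is drawn triple on the reactant side and double on the product side, and the product carries no formal charges.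

The saddle point and the minima on both sides were optimised at B3LYP-D3(BJ)/def2-SVP. Single points at ωB97X-D/def2-SVP and ωB97M-V/def2-TZVP were then taken on those geometries. How high is the saddle point above the separated molecules, and how far does that number differ from level to level? Here the level is B3LYP-D3(BJ)/def2-SVP in the gas phase, energies are told in electronic energy and a barrier is measured from the separated molecules, save where something else is named.

Going from B3LYP-D3(BJ)/def2-SVP to ωB97X-D/def2-SVP//B3LYP-D3(BJ)/def2-SVP, in electronic energy in the gas phase, raises the barrier, counted from the separated molecules, by 2.6 kcal/mol. For the other single-point level, going from B3LYP-D3(BJ)/def2-SVP to ωB97M-V/def2-TZVP//B3LYP-D3(BJ)/def2-SVP, in electronic energy in the gas phase, raises the barrier, counted from the separated molecules, by 3.4 kcal/mol.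

The barriers themselves can now be set down. The step on its optimised geometries carries an 8.6 kcal/mol barrier at B3LYP-D3(BJ)/def2-SVP in the gas phase, in electronic energy, above the separated molecules. The first single-point level yields an 11.2 kcal/mol barrier at ωB97X-D/def2-SVP//B3LYP-D3(BJ)/def2-SVP in the gas phase, in electronic energy, above the separated molecules. Next comes a 12.0 kcal/mol barrier at ωB97M-V/def2-TZVP//B3LYP-D3(BJ)/def2-SVP in the gas phase, in electronic energy, above the separated molecules.

What energy separates the two ends of the step? The optimised structures give a -65.0 kcal/mol reaction energy at B3LYP-D3(BJ)/def2-SVP in the gas phase, in electronic energy, between the separate, relaxed molecules of the two sides. The first single-point level yields a -73.9 kcal/mol reaction energy at ωB97X-D/def2-SVP//B3LYP-D3(BJ)/def2-SVP in the gas phase, in electronic energy, between the separate, relaxed molecules of the two sides. Next comes a -70.9 kcal/mol reaction energy at ωB97M-V/def2-TZVP//B3LYP-D3(BJ)/def2-SVP in the gas phase, in electronic energy, between the separate, relaxed molecules of the two sides.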